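Two bonds have to be made in `Cl/[CH:3]=[CH:7]/[CH:6]=[O:8].CO[C:4](OC)=[CH2:2]>>CO[C:4]1(OC)[O:8][CH:6]=[CH:7][C@@H:3](Cl)[CH2:2]1`: C3-C2 and O8-C4. No atom is lost, and no bond breaks outright. Three drawn double bonds change as well: C3-C7, C6-O8 and C2-C4 each drop to a single bond, and C7-C6 rises to a double bond. In `[O:8]=[CH:6]/[CH:7]=[CH:3]/Cl`, a chain runs from C3, which carries the chlorine, through C7 and C6 to the carbonyl oxygen O8. In `[CH2:2]=[C:4](OC)OC`, C2 is a methylene end and C4 carries two methoxy groups. The new bonds tie up both ends of the chain: C3 goes to C2, and O8 goes to C4. The product `CO[C:4]1(OC)[CH2:2][C@H:3](Cl)[CH:7]=[CH:6][O:8]1` contains a six-membered ring with one oxygen atom in it. In that ring, C4 is bonded to O8 and keeps both methoxy groups, C3 keeps the chlorine, and C6 and C7 share the one remaining double bond. The step drawn here, read from left to right, is a hetero-Diels-Alder reaction of a heterodiene with an alkene.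

The setting, unless another is named: electronic energy, B3LYP-D3(BJ)/def2-SVP, the gas phase, with a barrier measured from the complex of the two partners. The bond orders are of Wiberg's kind, in the IAO basis.

The four atoms to look at are C3, C2, O8 and C4, the ends of the two forming bonds. 26% into the stretch of the path in which the bonds change, the electronic energy at B3LYP-D3(BJ)/def2-SVP in the gas phase stands at 12.2 kcal/mol above the complex of the two partners; C3-C2 is 2.07 Å long (bond order 0.44), O8-C4 is 2.68 Å long (0.07). Where does the transition state lie? The transition state comes at 28% of the stretch of the path in which the bonds change. How high does it stand? The calculation gives a barrier that comes to 12.4 kcal/mol in electronic energy above the complex of the two partners at B3LYP-D3(BJ)/def2-SVP in the gas phase. Beside that value stands a barrier that comes to 17.1 kcal/mol in electronic energy above the complex of the two partners at ωB97M-V/def2-TZVP//B3LYP-D3(BJ)/def2-SVP in the gas phase. Is this transition state early or late? At the transition state the two forming bonds stand, on average, at 29% of their change in bond order; under 40% counts as early and over 60% as late, so it is early; the per cent of the stretch measures something else, the place on the way. Which of the two new bonds has come further at that point? At the transition state, O8-C4 is less advanced than C3-C2. Do C3-C2 and O8-C4 change together, or one after the other? Along the path C3-C2 changes before O8-C4. Where along the stretch does each bond reach the midpoint of its change? C3-C2 has made half of its change by 28% of the stretch of the path in which the bonds change, and O8-C4 has made half of its change by 75% of that stretch. The path has a single stage.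

The atoms to watch now are O8 and C4. 74% into the stretch of the path in which the bonds change, the electronic energy at B3LYP-D3(BJ)/def2-SVP in the gas phase stands at 5.0 kcal/mol below the complex of the two partners; C3-C2 is 1.55 Å long (bond order 0.96), O8-C4 is 2.00 Å long (0.43). At 74% of that stretch the path is not yet at its end: the energy there lies 23.0 kcal/mol above the minimum at the product end of the path. For the step as drawn, the calculation finds a reaction energy of -28.0 kcal/mol in electronic energy between the minima at the two ends of the path at B3LYP-D3(BJ)/def2-SVP in the gas phase.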